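On seeing `[O:3]=[c:8]1[nH:2]c(C(OCC)=O)c(C(=O)c2ccc(cc2)Cl)cc1C(O)=O.[OH2:9]>>c1c(Cl)ccc(c1)C(c1cc(C(O)=O)[c:8]([n:2]c1C(OCC)=O)[OH:3])=O.[OH2:9]`, the forecaster thought that one water molecule should bridge N2 and O3. The forecaster had the structures, the changing bonds, the method and what was asked, but no number. O9 should accept H2 from N2 while giving up H9 to O3. The forecaster pictured the two protons moving in a single cyclic event.

What happens here is a proton shift from a nitrogen to the oxygen of the carbonyl group beside it, with water carrying the proton.

What do the drawn structures settle? In the reactant H2 sits on N2, and O3 is the carbonyl oxygen on C8. The water supplies O9 and H9. In the product O3 carries the former H9, N2 bears no hydrogen, and O9 holds the former H2. So O3-H9 and H2-O9 form, while N2-H2 and H9-O9 break.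

How high should the barrier be? The forecaster reasoned that the bridge would spare the proton a direct jump from N2 to O3, and that this would bring the barrier down. The ester group next to N2 and the electron-poor ring should make the nitrogen-hydrogen bond more acidic. That should help the proton leave N2 and lower the barrier slightly. The carboxylic acid beside C8 should make O3 a weaker base toward H9, which should offset part of the gain. The forecaster judged that the gain at N2 would outweigh the offset at O3.

What should the two new bonds look like at the saddle point? The forecaster reasoned that the more acidic N2-H2 would have advanced its transfer to water. It reasoned that O3, as the weaker base, would be slower to take H9. H2-O9 should therefore be a little shorter than O3-H9, with both clearly stretched.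

What does the calculation say? The origin of the energies and structures is a neural network potential, OrbMol v2. The potential was trained to match ωB97M-V/def2-TZVPD. A small network taught on like steps at the potential's target DFT level adjusted the electronic energies and left the geometries unchanged. The zero is the two partners' complex, with gas-phase electronic energy.

How high is the step? The computed step carries a barrier of 14.1 kcal/mol. The blind forecast of 13.0 kcal/mol for the barrier lay 1.1 kcal/mol too low. The barrier starts from one arrangement and conformer of the partners, and a lower one is not ruled out.

And the energy of the product side? Next comes an energy of reaction of -1.1 kcal/mol from one end of the path to the other, with the products together as one complex.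

What of the bonds that break? The optimised structures put N2-H2 at 1.03 Å at the path's start and N2-H2 at 1.28 Å in the transition structure. Beside them stand H9-O9 at 0.98 Å at the path's reactant end and H9-O9 at 1.17 Å at the saddle.

How much bonding does the saddle point show? Wiberg bond orders were taken from GFN2-xTB. The bonds that break show a bond order of 0.42 for N2-H2 at the saddle point and a bond order of 0.49 for H9-O9. The bonds that form show a bond order of 0.35 for O3-H9 and a bond order of 0.45 for H2-O9. The carbonyl bond stands at a bond order of 1.42 for C8-O3.

How long are the new bonds? Take O3-H9, where the calculation shows O3-H9 measuring 0.99 Å at the path's product end and O3-H9 at 1.26 Å in the transition state. The guess of 1.25 Å for O3-H9 proved 0.01 Å too short.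

For the bond from H2 to the water oxygen, the computed geometries show an H2-O9 separation of 0.97 Å at the path's end and H2-O9 at 1.23 Å in the transition state. The forecast of 1.20 Å for H2-O9 turned out 0.03 Å too short. Zero-point energy is not part of the electronic energies, while a hydrogen moves in this step.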